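The question asks which bonds change in the step `O=[S@:8]1[CH2:2][C:3](c2c(F)c(F)c(F)c(F)c2F)=[CH:1][CH2:7][O:6]1>>O=[S:8]=[O:6].Fc1c(F)c(F)c([C:3](=[CH2:2])[CH:1]=[CH2:7])c(F)c1F`, and how high its barrier is.

Two bonds have to break, C2-S8 and C7-O6, and the drawn structures show no bond forming between atoms that were apart in the reactant. The remaining changes lie in bond order: C2-C3 rises to a double bond, C1-C7 rises to a double bond, O6-S8 rises to a double bond, and C3-C1 drops to a single bond.

Read round the ring of `O=[S@:8]1[CH2:2][C:3](c2c(F)c(F)c(F)c(F)c2F)=[CH:1][CH2:7][O:6]1`, the atoms run S8, C2, C3, C1, C7, O6, and O6 is bonded back to S8: a ring of six atoms. S8 carries a second oxygen outside the ring, doubly bonded, and S8 is a stereocentre as drawn. C2 and C7 are the two methylene carbons; C2 stands between S8 and C3, and C7 stands between C1 and O6. C3 carries the pentafluorophenyl group and is doubly bonded to C1, which bears one hydrogen.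

Breaking C2-S8 and C7-O6 cuts the ring at two places, so it comes apart into two molecules. One fragment holds S8, O6 and the outer oxygen: this is sulfur dioxide, `O=[S:8]=[O:6]`, in which S8 is no stereocentre. The other holds the four-carbon chain C2, C3, C1, C7: this is the diene `[CH2:7]=[CH:1][C:3](=[CH2:2])c1c(F)c(F)c(F)c(F)c1F`, with double bonds at C2-C3 and C1-C7 and a single bond at C3-C1 between them. The pentafluorophenyl group stands on C3 on both sides of the arrow, and none of its bonds is among the changes. All six bond changes belong to the same step. At the transition state the reacting atoms form a ring of six atoms, and the shape is endo.

Energies are electronic, at B3LYP-D3(BJ)/def2-SVP; the barrier is counted from the minimum at the reactant end of the path; each number in a solvent rests on single points at the gas-phase geometries and is set against the gas phase; 0.5 kcal/mol or less counts as about the same. The calculation finds a barrier of 20.9 kcal/mol in the gas phase for this step. The conductor-like model raises the barrier by 0.2 kcal/mol in acetonitrile and raises it by 0.1 kcal/mol in toluene: both count as about the same as in the gas phase. SMD raises the barrier by 0.3 kcal/mol in acetonitrile and raises it by 0.4 kcal/mol in toluene: both count as about the same as in the gas phase. The conductor-like model and SMD lie within 0.5 kcal/mol of each other in the barrier, for each solvent. By charge is meant the IAO charge. The labelled atoms are the six ring atoms of the reactant as drawn, S8, O6, C1, C2, C3 and C7: at them C2-S8 and C7-O6 break, C2-C3, C1-C7 and O6-S8 rise to double bonds, and C3-C1 drops to a single bond. The labelled atoms bear 0.24 e more charge, whatever its sign, at the transition state than at the reactant end of the path. In every 100 steps computed alike whose labelled atoms bear over 0.10 e more charge, signs aside, at the transition state, acetonitrile in the conductor-like model lowers the barrier in 62, raises it in 17 and leaves it about the same in 21: this step belongs to the 21 with about the same barrier; in SMD acetonitrile leaves this step's barrier about the same.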